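`C[Si](C)(C)O/[CH:6]=[CH:3]/[CH:8]=[CH2:4].FC[CH:9]=[O:5]`

How high is the barrier for this ring closure, and how far does the number differ from one level of theory to another?

Start with the ring of six atoms in which the bonds change at the saddle point, C4, C8, C3, C6, O5 and C9, and find those atoms in the reaction as drawn: `C[Si](C)(C)O/[CH:6]=[CH:3]/[CH:8]=[CH2:4].FC[CH:9]=[O:5]>>C[Si](C)(C)O[C@@H:6]1[CH:3]=[CH:8][CH2:4][C@@H:9](CF)[O:5]1`.

The step drawn here, read from left to right, is a hetero-Diels-Alder reaction of a diene with a heterodienophile.

The diene `[CH2:4]=[CH:8]/[CH:3]=[CH:6]/O[Si](C)(C)C` is a chain of four carbons, C6, C3, C8 and C4, with a silyloxy group on C6 and a methylene end at C4. The partner `[O:5]=[CH:9]CF` brings its carbon-oxygen double bond, C9-O5, and a fluoromethyl group stands on C9. Two bonds form: C4-C9 forms on one side of the ring and C6-O5 forms on the other. Inside the chain, C8-C3 rises to a double bond. C4-C8 drops to a single bond, C3-C6 drops to a single bond, and C9-O5 drops to a single bond as well. The product `C[Si](C)(C)O[C@@H:6]1[CH:3]=[CH:8][CH2:4][C@@H:9](CF)[O:5]1` is a six-membered ring holding O5, with the silyloxy group on C6 and the fluoromethyl group on C9.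

The saddle point, which is exo, and the minima on both sides were optimised at B3LYP-D3(BJ)/def2-SVP, and every other level here is a single point on those structures. Two questions are open. How high is the saddle point above the separated molecules? And what does each other level give for the barrier and for the reaction energy?

Unless something else is named, an energy here is an electronic energy at B3LYP-D3(BJ)/def2-SVP in the gas phase and a barrier is counted from the separated molecules. The geometry's own level gives a 7.9 kcal/mol barrier at B3LYP-D3(BJ)/def2-SVP in the gas phase, in electronic energy, above the separated molecules. For the whole step, the calculation arrives at a reaction energy of -33.8 kcal/mol at B3LYP-D3(BJ)/def2-SVP in the gas phase, in electronic energy, between the separate, relaxed molecules of the two sides.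

Now the other levels in turn. Take PBE0-D3(BJ)/def2-SVP next, which keeps the basis set of the geometry's level. Its single point yields a 6.6 kcal/mol barrier at PBE0-D3(BJ)/def2-SVP//B3LYP-D3(BJ)/def2-SVP in the gas phase, in electronic energy, above the separated molecules. The step as a whole comes out with a reaction energy of -41.7 kcal/mol at PBE0-D3(BJ)/def2-SVP//B3LYP-D3(BJ)/def2-SVP in the gas phase, in electronic energy, between the separate, relaxed molecules of the two sides. From B3LYP-D3(BJ)/def2-SVP to PBE0-D3(BJ)/def2-SVP//B3LYP-D3(BJ)/def2-SVP the barrier, counted from the separated molecules, falls by 1.3 kcal/mol; both barriers are in electronic energy in the gas phase.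

Two levels remain, and they share a basis set. With M06-2X/def2-TZVP, the saddle point stands at a 15.1 kcal/mol barrier at M06-2X/def2-TZVP//B3LYP-D3(BJ)/def2-SVP in the gas phase, in electronic energy, above the separated molecules. The whole step carries a reaction energy of -35.2 kcal/mol at M06-2X/def2-TZVP//B3LYP-D3(BJ)/def2-SVP in the gas phase, in electronic energy, between the separate, relaxed molecules of the two sides. From B3LYP-D3(BJ)/def2-SVP to M06-2X/def2-TZVP//B3LYP-D3(BJ)/def2-SVP the barrier, counted from the separated molecules, rises by 7.2 kcal/mol; both barriers are in electronic energy in the gas phase.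

One level remains. Its single point on the saddle point yields a 15.0 kcal/mol barrier at ωB97M-V/def2-TZVP//B3LYP-D3(BJ)/def2-SVP in the gas phase, in electronic energy, above the separated molecules. Across the whole step there is a reaction energy of -35.4 kcal/mol at ωB97M-V/def2-TZVP//B3LYP-D3(BJ)/def2-SVP in the gas phase, in electronic energy, between the separate, relaxed molecules of the two sides. From B3LYP-D3(BJ)/def2-SVP to ωB97M-V/def2-TZVP//B3LYP-D3(BJ)/def2-SVP the barrier, counted from the separated molecules, rises by 7.1 kcal/mol; both barriers are in electronic energy in the gas phase.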